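Bonds to sort out in `C[C:7](=[CH2:2])[CH-:4][N+:3]#[C:1]c1ccccc1Cl>>C[C:7]1=[CH:4][N:3]=[C:1](c2ccccc2Cl)[CH2:2]1`: C1-C2 forms between the two ends of the chain, C7-C2 drops to a single bond, C4-C7 rises to a double bond, C1-N3 drops to a double bond, and no bond is drawn as breaking. The reactant is an open chain with two formal charges. N3 is positive and triple-bonded to C1. C4 is a negative carbon with one hydrogen, singly bonded to N3 on one side and to C7 on the other. C7 bears a methyl group, and C2, at one end of the chain, is a methylene carbon. C1, at the other end, bears a phenyl ring with a chlorine on the ring carbon next to the point of attachment, an ortho-chlorophenyl group. The product is neutral and contains one new five-membered ring. In it, C2 keeps its two hydrogens and stands between C1 and C7, while N3 and C4 carry no formal charge any more.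

A card (the numbers of one class's reactions, counted together) of this reaction's class rests on 53 reactions that we have computed ourselves; each is, as drawn, a 1,5-electrocyclisation of a C-vinyl nitrile ylide; all of them start from a nitrile ylide with a prop-1-en-2-yl group on the carbanion carbon and a carbon group on the nitrile carbon, a C-vinyl nitrile ylide with methyl on the nitrile carbon and a group on the inner carbon of the vinyl group or a C-vinyl nitrile ylide with a para-substituted phenyl ring on the nitrile carbon. The level is ωB97M-V/def2-TZVP//B3LYP-D3(BJ)/def2-SVP in the gas phase, the energies are electronic, and a barrier counts from the minimum at the reactant end of the path. Half of the card's barriers lie under 9.9 kcal/mol, half over it; the middle eight tenths reach from 9.1 kcal/mol to 10.8 kcal/mol. On its own members, one left out at a time, the card's estimate errs by 0.6 kcal/mol on the mean and stays within two kcal/mol for 100% of them. For this reaction the estimate, the median of the other members, is 9.9 kcal/mol. Calculated, this reaction's barrier is 9.1 kcal/mol. That lies at the lower edge of the span of the card's middle eight tenths, within 0.1 kcal/mol of that end. At 0.8 kcal/mol too high, the estimate's miss is larger than the card's mean error of 0.6 kcal/mol. At the saddle point, C1-C2 measures 2.43 Å to 2.46 Å in eight of ten of the card's reactions, 2.45 Å by the card's estimate and 2.44 Å in the calculation.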